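How high is the barrier of this step, and what do I allow for on the next one of its kind?

Good question, and we will take it slowly, beginning with the drawing: `C[C:9]#[N+:1][N-:6][C:7](c1ccc([N+](=O)[O-])cc1)=[O:8]>>C[c:9]1[n:1][n:6][c:7](-c2ccc([N+](=O)[O-])cc2)[o:8]1`. The step drawn here, read from left to right, is a ring closure of an N-acyl nitrile imine to a 1,3,4-oxadiazole.

Look at the groups around the reacting atoms. C9 carries a methyl group, and its other bond is a triple bond to N1. N1 bears a formal positive charge and links C9 to N6. N6 bears a formal negative charge and has two neighbours, N1 and C7. C7 is a carbonyl carbon: it holds O8 by a double bond, N6 by a single bond, and on its third side a para-nitrophenyl group, a benzene ring with the nitro group at the para position. The bonds inside that aryl group are untouched by this step.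

Now read the atoms as a line. C9, N1, N6, C7 and O8 make an open chain, with C9 at one end and O8 at the other, and the methyl and aryl groups are branches on it.

Four bonds change. C9-O8 forms, joining the two ends of the chain. No bond breaks. C7-O8 drops to a single bond, N6-C7 rises to a double bond, and C9-N1 goes from a triple bond to a double bond.

The product `C[c:9]1[n:1][n:6][c:7](-c2ccc([N+](=O)[O-])cc2)[o:8]1` holds a new five-membered ring of two carbons, two neighbouring nitrogens and one oxygen, with the methyl and aryl groups as its two substituents. In that ring O8 stands between C9 and C7, and N1 and N6 now carry zero formal charge.

Counted from the reactant at its lowest located minimum: electronic energies, gas phase, geometries from B3LYP-D3(BJ)/def2-SVP throughout. At M06-2X/def2-TZVP this step's barrier is 8.5 kcal/mol, at ωB97M-V/def2-TZVP 5.3 kcal/mol: a move by -3.2 kcal/mol. For that change the class's median is -3.3 kcal/mol over 49 steps computed alike; eight of ten lie between -3.6 kcal/mol and -3.2 kcal/mol; this step lies at the upper edge of that span. In eight of ten or more of these steps the class's median, added to the barrier at M06-2X/def2-TZVP, gave the barrier at ωB97M-V/def2-TZVP to within 0.3 kcal/mol: on a next step of the class computed alike allow for that much. For this step the sum is 5.2 kcal/mol and the barrier at ωB97M-V/def2-TZVP 5.3 kcal/mol: 0.1 kcal/mol apart, within the allowance; taken as it is, the barrier at M06-2X/def2-TZVP misses that at ωB97M-V/def2-TZVP by 3.2 kcal/mol; this step is itself among the 49 steps counted.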